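In `Cl[C:9]#[N+:7][O-:2].C/[CH:1]=[N:8]/C>>C[C@@H:1]1[O:2][N:7]=[C:9](Cl)[N:8]1C` the bonds to be made are C9-N8 and O2-C1; none is drawn as broken outright, while C9-N7 drops to a double bond and N8-C1 drops to a single bond. As drawn, from left to right, this step is a 1,3-dipolar cycloaddition of a nitrile oxide to an imine. On the left stand two molecules. The nitrile oxide carries a chlorine on C9, a positive formal charge on N7 and a negative formal charge on O2. The imine carries a methyl group on C1 and another on N8, drawn trans across its double bond, and C1 also bears a hydrogen. The new bond C9-N8 joins the nitrile carbon to the imine nitrogen, and the new bond O2-C1 joins the oxide oxygen to the imine carbon. On the right stands one molecule, a five-membered ring in the order C1, O2, N7, C9, N8, with no formal charges. C1 is a stereocentre in this ring, drawn as one enantiomer. Throughout this class two molecules become one; the level is B3LYP-D3(BJ)/def2-SVP in the gas phase, for geometries and harmonic frequencies too; the two reaction energies told here are taken between the separate, relaxed molecules of the two sides, as the product side's energy less the reactant side's; free energies are for ideal gases at 298.15 K, each species at 1 atm. For this step the calculation gives a reaction energy of -50.5 kcal/mol in electronic energy and of -31.8 kcal/mol in free energy: its correction is +18.7 kcal/mol. By itself the entropy term is +16.2 kcal/mol: of two molecules' translation and rotation only one molecule's is left in the product; the rest of the correction, +2.5 kcal/mol, is zero-point energy and thermal enthalpy. Taking every class together, over 22,021 computed steps in which two molecules become one, none larger than 28 non-hydrogen atoms, +18.1 kcal/mol is the median correction, and from +16.1 kcal/mol to +19.7 kcal/mol lie four in five; without a class to go by, the estimate is the electronic reaction energy plus 18.1 kcal/mol, give or take 2.0 kcal/mol. That margin comes from the classes counted, most of them cycloadditions, and does not hold for every class: many steps that join two molecules add only about 15 kcal/mol. Narrowed to this class (74 counted steps) the median correction is +17.5 kcal/mol and four in five fall between +16.3 kcal/mol and +18.8 kcal/mol; the step told here stands inside that range. With the class known, add 17.5 kcal/mol to a further step's electronic reaction energy to get the one in free energy, with a margin of 1.3 kcal/mol, as far as that range reaches from the median; the two margins come from how far the corrections scatter; the error of the level itself is in neither. For this step the count of molecules alone leads to -32.4 kcal/mol, the calculation to -31.8 kcal/mol: a gap of 0.6 kcal/mol, inside the count's margin of 2.0 kcal/mol. The class's rule, worked likewise: -50.5 kcal/mol plus 17.5 kcal/mol gives -33.0 kcal/mol, 1.2 kcal/mol from the computed -31.8 kcal/mol, inside the class's margin of 1.3 kcal/mol; here the coarser rule comes nearer.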